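Both starting materials are cyclobutenes, four-membered rings with one double bond, and the drawings differ at one carbon only. In the benzyl member, `[CH:2]1=[CH:1][C@H:9](Cc2ccccc2)[CH2:4]1`, C9 carries a methylene link to a phenyl ring. In the trifluoromethoxy member, `FC(F)(F)O[C@@H:9]1[CH:1]=[CH:2][CH2:4]1`, the same carbon carries an oxygen, and that oxygen bears the trifluoromethyl group. The change therefore sits directly on a reacting atom. C9-C4 breaks and the ring opens to a diene. C9-C1 rises to a double bond, C2-C4 rises to a double bond, and C1-C2 drops to a single bond.

The forecaster reasoned that the methylene would insulate the phenyl ring from the reacting carbons. The benzyl group should then act as a plain alkyl group on the ring. An oxygen on C9 would be a different case. The forecaster argued that its lone pairs could push electron density into the breaking bond as the ring opens. The trifluoromethyl group would damp that push but should still leave some of it. The forecaster expected the trifluoromethoxy member to have the lower barrier and guessed how wide the gap would be.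

Energies are given in electronic energy at ωB97M-V/def2-TZVP//B3LYP-D3(BJ)/def2-SVP in the gas phase, unless something else is named, and a barrier is counted from the reactant at its lowest located minimum. The blind forecast that the trifluoromethoxy member would have the lower barrier holds: the barrier in electronic energy above the reactant at its lowest located minimum at ωB97M-V/def2-TZVP//B3LYP-D3(BJ)/def2-SVP in the gas phase for the trifluoromethoxy member, 32.1 kcal/mol, is lower than that for the benzyl member, 35.7 kcal/mol. As for the margin, the blind forecast of 3.0 kcal/mol for the gap by which the trifluoromethoxy member would lie below the other, both barriers taken in electronic energy above the reactant at its lowest located minimum at ωB97M-V/def2-TZVP//B3LYP-D3(BJ)/def2-SVP in the gas phase, came out 0.6 kcal/mol too small, which counts as a hit. In the calculation, going from one group on C9 to the other, the barrier in electronic energy above the reactant at its lowest located minimum at ωB97M-V/def2-TZVP//B3LYP-D3(BJ)/def2-SVP in the gas phase of the trifluoromethoxy member lies 3.6 kcal/mol below that of the benzyl member.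

Now the two transition states, starting at the atom that carries the group. The charges are IAO charges and the bond orders are of Wiberg's kind, in the IAO basis, at B3LYP-D3(BJ)/def2-SVP. On C9 itself, the charge on C9 at the transition state of the trifluoromethoxy member, 0.06 e, is more positive than that at the transition state of the benzyl member, -0.09 e. The next things to ask about are the breaking bond C9-C4 and the carbon at its other end. The two members are about the same in the C9-C4 distance and the charge on C4, all at the transition state. For the place of the saddle point along the path, the transition state is central in both members. The step ends at the open diene, and the reaction energy in electronic energy between the separate, relaxed molecules of the two sides at ωB97M-V/def2-TZVP//B3LYP-D3(BJ)/def2-SVP in the gas phase for the benzyl member, -9.8 kcal/mol, is lower than that for the trifluoromethoxy member, -7.5 kcal/mol. For the method that gave the structures themselves, the barrier in electronic energy above the reactant at its lowest located minimum at B3LYP-D3(BJ)/def2-SVP in the gas phase for the trifluoromethoxy member, 28.7 kcal/mol, is lower than that for the benzyl member, 33.4 kcal/mol.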